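`COc1cccc(C[S:3][O:9][CH2:6][C:2]#[CH:4])c1`

The bonds change in a ring of five atoms, S3, O9, C6, C2 and C4, in the step `COc1cccc(C[S:3][O:9][CH2:6][C:2]#[CH:4])c1>>COc1cccc(C[S@@:3]([CH:4]=[C:2]=[CH2:6])=[O:9])c1`. In the reactant, S3 is bonded to O9, O9 to C6, C6 to C2, and C2 by a triple bond to C4. C4-S3 forms and C6-O9 breaks. O9-S3 rises to a double bond, and C2-C6 rises to a double bond. C4-C2 is drawn triple on the left and double on the right. The methoxybenzyl group stays on S3 throughout.

The step drawn here, read from left to right, is a [2,3]-sigmatropic rearrangement of a propargylic sulfenate to an allenyl sulfoxide.

A sceptic asks what has to be known before one number can stand for this saddle point. How high is it? Counted in which kind of energy, at which level, in which medium?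

The level is ωB97M-V/def2-TZVP//B3LYP-D3(BJ)/def2-SVP in the gas phase and the energies are given in electronic energy, unless something else is named; a barrier is counted from the reactant at its lowest located minimum.

On that footing the calculation assigns the step a 23.5 kcal/mol barrier in electronic energy above the reactant at its lowest located minimum at ωB97M-V/def2-TZVP//B3LYP-D3(BJ)/def2-SVP in the gas phase.

What becomes of this number when the bare electronic energy is left behind? The first correction is the zero-point energy, with a 22.1 kcal/mol barrier in electronic energy with zero-point energy above the reactant at its lowest located minimum at ωB97M-V/def2-TZVP//B3LYP-D3(BJ)/def2-SVP in the gas phase. At the level of the geometry, going from electronic energy to electronic energy with zero-point energy at B3LYP-D3(BJ)/def2-SVP in the gas phase lowers the barrier, counted from the reactant at its lowest located minimum, by 1.4 kcal/mol.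

The next kind is enthalpy, which brings a 21.7 kcal/mol barrier in enthalpy above the reactant at its lowest located minimum at ωB97M-V/def2-TZVP//B3LYP-D3(BJ)/def2-SVP in the gas phase. The matching shift is plain as well: going from electronic energy to enthalpy at B3LYP-D3(BJ)/def2-SVP in the gas phase lowers the barrier, counted from the reactant at its lowest located minimum, by 1.8 kcal/mol.

The free energy of activation is the difference in Gibbs free energy between the transition state and the reactant, the quantity that enters a rate expression. The harmonic treatment yields a 23.4 kcal/mol barrier in free energy (harmonic, 1 atm) above the reactant at its lowest located minimum at ωB97M-V/def2-TZVP//B3LYP-D3(BJ)/def2-SVP in the gas phase. Does the standard state matter for a step of one molecule? The calculation reports a 23.4 kcal/mol barrier in free energy (harmonic, 1 M) above the reactant at its lowest located minimum at ωB97M-V/def2-TZVP//B3LYP-D3(BJ)/def2-SVP in the gas phase.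

And the low modes? Their treatment brings a 22.8 kcal/mol barrier in free energy (low modes after Grimme, 1 atm) above the reactant at its lowest located minimum at ωB97M-V/def2-TZVP//B3LYP-D3(BJ)/def2-SVP in the gas phase. With the other standard state, the value is a 22.8 kcal/mol barrier in free energy (low modes after Grimme, 1 M) above the reactant at its lowest located minimum at ωB97M-V/def2-TZVP//B3LYP-D3(BJ)/def2-SVP in the gas phase.

What remains to be checked is the level, with the geometries held still. Keeping the structures of the saddle point and of the minima on both sides as B3LYP-D3(BJ)/def2-SVP gave them, the barrier in electronic energy above the reactant at its lowest located minimum in the gas phase is 21.4 kcal/mol at B3LYP-D3(BJ)/def2-SVP, 19.5 kcal/mol at B3LYP-D3(BJ)/6-31G(d), 27.4 kcal/mol at M06-2X/6-311+G(d,p), 25.2 kcal/mol at M06-2X/def2-TZVP and 23.5 kcal/mol at ωB97M-V/def2-TZVP.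

Each of the other levels can also be placed against the level of the geometry. Set against B3LYP-D3(BJ)/def2-SVP, B3LYP-D3(BJ)/6-31G(d)//B3LYP-D3(BJ)/def2-SVP lowers the barrier, counted from the reactant at its lowest located minimum, by 1.9 kcal/mol, both in electronic energy in the gas phase. Set against B3LYP-D3(BJ)/def2-SVP, M06-2X/6-311+G(d,p)//B3LYP-D3(BJ)/def2-SVP raises the barrier, counted from the reactant at its lowest located minimum, by 6.0 kcal/mol, both in electronic energy in the gas phase. Set against B3LYP-D3(BJ)/def2-SVP, M06-2X/def2-TZVP//B3LYP-D3(BJ)/def2-SVP raises the barrier, counted from the reactant at its lowest located minimum, by 3.8 kcal/mol, both in electronic energy in the gas phase.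

Last comes the medium, with two continuum models for each of two solvents. Going from the gas phase to a conductor-like polarizable continuum model of acetonitrile at B3LYP-D3(BJ)/def2-SVP, in electronic energy, moves the barrier, counted from the reactant at its lowest located minimum, by 0.3 kcal/mol, which counts as about the same, and going from the gas phase to the SMD (solvation model based on density) continuum model of acetonitrile at B3LYP-D3(BJ)/def2-SVP, in electronic energy, moves the barrier, counted from the reactant at its lowest located minimum, by 0.1 kcal/mol, which counts as about the same. Going from the gas phase to a conductor-like polarizable continuum model of toluene at B3LYP-D3(BJ)/def2-SVP, in electronic energy, moves the barrier, counted from the reactant at its lowest located minimum, by 0.2 kcal/mol, which counts as about the same, and going from the gas phase to the SMD (solvation model based on density) continuum model of toluene at B3LYP-D3(BJ)/def2-SVP, in electronic energy, moves the barrier, counted from the reactant at its lowest located minimum, by 0.2 kcal/mol, which counts as about the same.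

Where does the step lead? Its product is `C=C=C[S@@](=O)Cc1cccc(OC)c1`.

The step shows a reaction energy in electronic energy between the minima at the two ends of the path at B3LYP-D3(BJ)/def2-SVP in the gas phase that comes to 1.4 kcal/mol.

The path has a reaction energy in electronic energy between the minima at the two ends of the path at ωB97M-V/def2-TZVP//B3LYP-D3(BJ)/def2-SVP in the gas phase that comes to -5.3 kcal/mol.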